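Which bonds have to be made and broken in `CO[C:8](/[CH:4]=[N:6]/C)=[N+:1]=[N-:7]>>CO[c:8]1[cH:4][n:6](C)[n:7][n:1]1`?

The step drawn here, read from left to right, is a ring closure of an alpha-diazoimine to a 1,2,3-triazole. N6-N7 is the one bond to be made, and the drawing breaks none. In the open-chain reactant, C8 carries the methoxy group and the diazo group, whose central atom N1 bears a positive formal charge and whose end atom N7 bears a negative one. C8 is also joined to C4, which carries one hydrogen and a double bond to the imine nitrogen N6, and N6 bears a methyl group. In the product, N6-N7 closes a five-membered ring of C8, C4, N6, N7 and N1, and the drawing carries no formal charges. Drawn with localised double bonds, N6-C4 and C8-N1 drop to single bonds and C4-C8 rises to a double bond.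

The structures are the gas-phase ones throughout, and a solvent model is laid on them in single-point calculations; the zero of every barrier is the reactant at its lowest located minimum; all barriers rest on electronic energies from B3LYP-D3(BJ)/def2-SVP. This step's barrier is 5.9 kcal/mol in a conductor-like polarizable continuum model of acetonitrile and 5.4 kcal/mol in the SMD (solvation model based on density) continuum model of acetonitrile, a shift of -0.5 kcal/mol with the change of model. Among the steps counted for the class, 92 in all, the median of the shifts is -0.6 kcal/mol, and -0.7 kcal/mol to -0.4 kcal/mol is the span of eight in ten; this step belongs to those counted and lies within that span. As for a further step of this class, take 0.6 kcal/mol off its barrier in the conductor-like model of acetonitrile to estimate the one in the SMD model of acetonitrile, plus or minus 0.2 kcal/mol, the span's greatest distance from the median; what the margin covers is the shift's spread among the counted steps, not a model's error. This step's barrier by the rule is 5.9 kcal/mol less 0.6 kcal/mol, which is 5.3 kcal/mol; computed in the SMD model of acetonitrile, the barrier is 5.4 kcal/mol, a distance of 0.1 kcal/mol, inside the margin; the barrier in the conductor-like model of acetonitrile, left as it is, lies 0.5 kcal/mol from the value computed in the SMD model of acetonitrile.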